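At the reactant end of the path stand two separate molecules, the aryl azide `[N-]=[N+]=Nc1ccc(Cl)cc1` and the alkyne `CC#Cc1cccnc1`. With its reacting atoms labelled, the reaction is `Clc1ccc([N:2]=[N+:1]=[N-:7])cc1.C[C:3]#[C:5]c1cccnc1>>C[c:3]1[n:7][n:1][n:2](-c2ccc(Cl)cc2)[c:5]1-c1cccnc1`. The azide is a chain of three nitrogen atoms, N2, N1 and N7, drawn with a formal positive charge on N1 and a formal negative charge on N7. N2 carries a benzene ring with a chlorine atom para to it. In the alkyne, C3 and C5 share the triple bond. C3 carries a methyl group, and C5 carries a pyridine ring through the carbon meta to the ring nitrogen.

The step drawn here, read from left to right, is a 1,3-dipolar cycloaddition of an azide to an alkyne.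

Two bonds form, N2-C5 and N7-C3. The product `C[c:3]1[n:7][n:1][n:2](-c2ccc(Cl)cc2)[c:5]1-c1cccnc1` holds a five-membered ring of three nitrogen atoms and two carbon atoms. In that ring N1 stands between N2 and N7, as it stood in the chain, and C3 and C5 remain bonded to each other. The chlorophenyl group stays on N2, so it comes to stand beside the pyridine ring on C5, while the methyl group on C3 stands next to N7.

For what comes next, the bond orders are of Wiberg's kind, in the IAO basis and the charges are IAO charges. As to energies, energies are given in electronic energy at B3LYP-D3(BJ)/def2-SVP in the gas phase and a barrier is counted from the complex of the two partners, unless something else is named. The drawings leave three matters open: the place of the transition state on the path, its height, and how far the bonds have come there.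

Where does the transition state lie? The transition state lies at 28% of the stretch of the path in which the bonds change. How high does it stand? The calculation gives a 24.6 kcal/mol barrier in electronic energy above the complex of the two partners at B3LYP-D3(BJ)/def2-SVP in the gas phase. Beside that barrier stands a 27.8 kcal/mol barrier in electronic energy above the complex of the two partners at ωB97M-V/def2-TZVP//B3LYP-D3(BJ)/def2-SVP in the gas phase. How far have the bond changes come at the transition state? Judged by how far the bond changes have come at the transition state, 22% on average (under 40% early, over 60% late), the transition state is early; the per cent of the stretch says where it lies on the way, which is another measure. The path runs in one stage.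

At the transition state itself, the atoms to look at are N2 and C5, and N7 and C3. 28% into the stretch of the path in which the bonds change, the electronic energy at B3LYP-D3(BJ)/def2-SVP in the gas phase stands at 24.6 kcal/mol above the complex of the two partners; N2-C5 is 2.29 Å long (bond order 0.22), N7-C3 is 2.07 Å long (0.35).

Beyond the transition state, N2-C5 and N7-C3 remain the bonds to watch. 97% into the stretch of the path in which the bonds change, the electronic energy at B3LYP-D3(BJ)/def2-SVP in the gas phase stands at 35.5 kcal/mol below the complex of the two partners; N2-C5 is 1.48 Å long (bond order 1.11), N7-C3 is 1.38 Å long (1.26).

The point at 97% of that stretch is not the path's end: its energy stands 20.8 kcal/mol above the minimum at the product end of the path. The calculation puts the step at a reaction energy of -56.3 kcal/mol in electronic energy between the minima at the two ends of the path at B3LYP-D3(BJ)/def2-SVP in the gas phase.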